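Let us put on the board what the forecaster could see, and what not. It could see the reactant `C[O:1][C@H:3](N)[O:5][C:7]#N`, the two products `N[CH:3]=[O:5]` and `C[O:1][C:7]#N`, and the bonds that change. It saw no number of the calculation.

We read the drawing ourselves. C3 carries an amino group, a hydrogen, the methoxy oxygen O1 and the oxygen O5. O5 is bonded to C7, the carbon of the cyano group. Between reactant and products, O1-C7 forms, O5-C7 breaks and C3-O1 breaks. C3-O5 rises to a double bond. The four reacting atoms C3, O1, C7 and O5 make a ring of four at the saddle point.

Now the forecast. The forecaster reasoned that the amino nitrogen would push its lone pair toward C3 and help O1 to depart. It therefore expected C3-O1 to be well stretched at the saddle point. The forecaster thought that the cyano group would make C7 electrophilic, so that O1 could approach it. It expected the O1-C7 distance to be somewhat shorter than the C3-O1 distance, since it pictured C7 as a small electrophilic centre. The forecaster argued that push from nitrogen and pull from the cyano group should balance breaking and forming, so the transition state should be central. On the barrier, the forecaster reasoned that overlap in a four-membered cyclic arrangement would be poor, and it expected this to cost energy even in a reaction that should be close to thermoneutral.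

Now we turn to the calculation, geometry before energy. The saddle point shows lengths of 1.59 Å for O1-C7 and 1.49 Å for O5-C7 and 1.87 Å for C3-O1 at the transition state. A word on our bookkeeping: bond orders are Wiberg bond orders in the IAO basis and charges are IAO charges, at B3LYP-D3(BJ)/def2-SVP on the data set's geometries. For the two breaking bonds the calculation gives a bond order of 0.39 for C3-O1 at the transition state and a bond order of 0.74 for O5-C7. The new bond has a bond order of 0.62 for O1-C7. On how much of its change each has made: C3-O1 stands at 60% of its change in bond order, and O5-C7 stands at 34% of its change in bond order. For the forming bond, O1-C7 stands at 52% of its change in bond order. Over all of them, on average the three forming and breaking bonds stand at 49% of their change in bond order.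

Next we need the energies, and with them a convention: unless something else is named, an energy here is an electronic energy at B3LYP-D3/TZVP in the gas phase, and a barrier is counted from the reactant as the data set optimised it on its own. The RGD1 data set gives the energies, at B3LYP-D3/TZVP; ours, on the set's geometries, are the bond orders and charges, at B3LYP-D3(BJ)/def2-SVP; the set assigned the saddle point to this reaction with a trained classifier, and it reports no path followed from it at a DFT level. The calculation gives a 53.0 kcal/mol barrier in electronic energy at B3LYP-D3/TZVP in the gas phase (above the reactant as the data set optimised it on its own). Between the two sides it gives a -1.7 kcal/mol reaction energy in electronic energy at B3LYP-D3/TZVP in the gas phase (between the molecules of the two sides, each as the data set optimised it on its own). For the way back it gives a 54.7 kcal/mol reverse barrier in electronic energy at B3LYP-D3/TZVP in the gas phase (above the separate products, each as the data set optimised it on its own).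

Now we go through the items one by one. On the breaking bond at C3: the blind forecast of 1.95 Å for C3-O1 at the transition state is 0.08 Å longer than the calculated value and counts as a hit. On the forming bond at C7: the forecast of 1.85 Å for O1-C7 is 0.26 Å longer than the calculated value. On the place of the saddle point: the blind forecast that the transition state would be central holds: the saddle point is central. On the barrier: the blind forecast of 36.0 kcal/mol for the barrier in electronic energy at B3LYP-D3/TZVP in the gas phase (above the reactant as the data set optimised it on its own) lies 17.0 kcal/mol under the calculated value.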